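`C/[N:7]=[N+:2](\C)[N-:3]C(=O)CC#N.CS[C:1]#[CH:5]>>CS[C:1]1=[CH:5][N:3](C(=O)CC#N)[N:2](C)[N:7]1C`

`C/[N:7]=[N+:2](\C)[N-:3]C(=O)C(F)F.CS[C:1]#[CH:5]>>CS[C:1]1=[CH:5][N:3](C(=O)C(F)F)[N:2](C)[N:7]1C`

The two reactions shown share their class: either one, taken from left to right as drawn, is a 1,3-dipolar cycloaddition of an azimine to an alkyne.

The cyanomethyl member and the difluoromethyl member share one alkyne, with a methylthio group on C1 and a hydrogen on C5. On the left-hand side, both also have a chain of three nitrogens, N7, N2 and N3 in a row, with a methyl group on N7, another on N2 and an acyl group on N3. N2 carries the formal plus charge and N3 the formal minus charge. Each right-hand side is a single neutral molecule, a five-membered ring of C1, C5, N3, N2 and N7. Two bonds form in each reaction, N7-C1 and N3-C5. N7-N2 drops to a single bond, C1-C5 drops to a double bond, and the two formal charges are gone. The one group changed is the far end of the acyl group: a cyanomethyl group in the cyanomethyl member, a difluoromethyl group in the difluoromethyl member. On the left-hand side this group is bound to the carbonyl carbon, and that carbon is bound to N3. The right-hand side keeps this arrangement, with N3 in the ring. The group's own carbon stands two bonds from N3, with the carbonyl carbon between them.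

One definition serves both members: right-hand side less left-hand side, taken between the separate, relaxed molecules of the two sides; lower means more negative or less positive, and a lower member is named only where the two differ by more than 1.0 kcal/mol; neither the level nor the medium changes: each number is a reaction energy at B3LYP-D3(BJ)/def2-SVP in the gas phase; the four numbers rest on the structures optimised at B3LYP-D3(BJ)/def2-SVP, on which the harmonic frequencies are computed at the same level; free energy is meant at 298.15 K, with each molecule as an ideal gas at 1 atm; where two molecules become one, the free motion of two is traded for vibration in one, and the entropy so lost puts the reaction energy in free energy above the electronic one.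

For the reaction energy in electronic energy the calculation returns -64.7 kcal/mol for the cyanomethyl member and -68.2 kcal/mol for the difluoromethyl member: a difference of 3.5 kcal/mol, and the difluoromethyl member lies lower.

In free energy the cyanomethyl member shows a reaction energy of -47.6 kcal/mol, the difluoromethyl member one of -49.8 kcal/mol: a difference of 2.2 kcal/mol, and the difluoromethyl member lies lower.

The difference, the difluoromethyl member's reaction energy less the cyanomethyl member's, is what a formal exchange would cost or give: the difluoromethyl member's reaction forwards together with the cyanomethyl member's backwards.

From electronic energy to free energy, +17.1 kcal/mol is the shift of the cyanomethyl member's reaction energy and +18.4 kcal/mol that of the difluoromethyl member's: the difference goes from -3.5 kcal/mol to -2.2 kcal/mol, a change of 1.3 kcal/mol.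

For 570 pairs from 377 reactions of the class, this change of the kind of energy shifts a reaction energy by 17.1 kcal/mol and the difference within a pair by 0.7 kcal/mol, median sizes; in eight pairs out of ten the difference changes by at most 1.3 kcal/mol; a lower member is named in electronic energy in 447 pairs; in free energy that member stays lower in 418, gives way in 1, and the call is too close in 28; this pair was itself counted.

Looking ahead to the next pair of this class, the difference in electronic energy serves as the estimate in free energy, to within 1.3 kcal/mol eight times out of ten; in 418 of the 447 ranked pairs the lower member stays the same; one reaction energy alone shifts by 17.1 kcal/mol in the median, at least double the 0.7 kcal/mol of a difference; agreement between the two settings is counted; the accuracy of the harmonic treatment is a separate matter.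

This pair: a change of 1.3 kcal/mol in the difference, within the 1.3 kcal/mol that covers eight pairs in ten; in electronic energy as in free energy, the lower reaction energy belongs to the difluoromethyl member.

How often such an estimate holds was counted on some computed cases of the class; for further cases it may hold less often.

On the same geometries the more reliable ωB97M-V/def2-TZVP gives electronic reaction energies of -63.0 kcal/mol for the cyanomethyl member and -64.5 kcal/mol for the difluoromethyl member. In free energy, by the same corrections as above, they become -45.9 kcal/mol for the cyanomethyl member and -46.1 kcal/mol for the difluoromethyl member, so there the two reaction energies are too close to rank.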